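`C[CH:4](O)NC[C:1](=O)[OH:3]`

Take the ring of four reacting atoms at the saddle point, C4, H4, O3 and C1, and read them off the reaction as drawn: `C[CH:4](O)NC[C:1](=O)[OH:3]>>C[C:4]1(O)NC[C:1]1=O.[OH2:3]`. In this step a carbon-carbon bond forms, a hydrogen-oxygen bond forms, a carbon-hydrogen bond breaks and a carbon-oxygen bond breaks; the steps of its class, steps that start from one molecule, taken from two public data sets and computed anew, all share this pattern of bonds between the same elements. For the class it counts which bonds change and which of them share an atom, nothing else in the molecule; no member has more than 10 non-hydrogen atoms.

What is the reactant? `C[CH:4](O)NC[C:1](=O)[OH:3]` is one open chain with a carboxylic acid group at one end. C1 is the acid carbon: it carries a double-bonded oxygen, the hydroxyl oxygen O3 and a methylene group. That methylene group is bonded to a secondary amine nitrogen, and the nitrogen is bonded to C4. What does C4 carry? It has four substituents: the nitrogen, a methyl group, a hydroxyl group and the hydrogen H4.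

Which bonds change? C4-H4 breaks, and C1-O3 breaks. The departing hydrogen and the departing hydroxyl oxygen are joined as O3-H4 forms, and that new bond completes the water molecule `O`. C4-C1 forms between the two carbons that have each lost a partner.

And what is new in `C[C:4]1(O)NC[C:1]1=O`? A four-membered ring closes, made up of C4, the nitrogen, the methylene carbon and C1. C1 is now a ketone carbon, bearing C4 in place of O3, and C4 bears C1 in place of H4.

In this class one molecule passes through the saddle point; level, geometries and harmonic frequencies: B3LYP-D3(BJ)/def2-SVP; an ideal gas, 298.15 K, 1 atm; barriers count from the minimum at the reactant end of the path. Three terms lead from the electronic barrier to the free energy of activation: zero-point energy, thermal enthalpy, and minus the temperature times the entropy, each as a change. This step's barrier is 89.0 kcal/mol in electronic energy and 83.7 kcal/mol in free energy: a correction of -5.3 kcal/mol. In the 34 steps counted for this class the median correction is -4.8 kcal/mol, four in five from -6.7 kcal/mol to -3.3 kcal/mol; this step's correction lies inside that range. To estimate a further step of this class, take 4.8 kcal/mol off its electronic barrier and expect to be within 1.9 kcal/mol, as for at least four in five counted steps. On this step the rule predicts 84.2 kcal/mol, the calculation finds 83.7 kcal/mol, 0.5 kcal/mol away, inside the margin.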